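The question is which bonds change in the step `FC(F)(F)[C:6]([O:8][CH2:7][C:9](F)=[CH2:3])=[NH:5]>>FC(F)(F)[C:6](=[O:8])[NH:5][CH2:3][C:9](F)=[CH2:7]`, and what correction its barrier carries.

The carbon C6 bears a trifluoromethyl group and is joined to the nitrogen N5, which bears one hydrogen, and to the oxygen O8. O8 is linked to the methylene carbon C7, and C7 is linked to C9, which bears a fluorine atom and a double bond to the terminal methylene carbon C3.

The step drawn here, read from left to right, is a [3,3]-sigmatropic rearrangement of an allylic imidate to an amide (the Overman type).

The reactant is an imidate whose oxygen carries a fluorinated allyl chain. In the step, N5-C3 forms and O8-C7 breaks. C6-O8 rises to a double bond and N5-C6 drops to a single bond. In the chain, C7-C9 rises to a double bond and C9-C3 drops to a single bond. At the saddle point the reacting atoms form a ring of six atoms, in a chair shape. The product is a secondary amide: N5 now bears the chain through C3, and C7 is now the terminal methylene carbon.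

The two barriers are taken from the reactant at its lowest located minimum; one level serves throughout, B3LYP-D3(BJ)/def2-SVP in the gas phase, for geometries and harmonic frequencies too; in this class one molecule passes through the saddle point.

A barrier with zero-point energy is the electronic barrier plus the change in the energy that vibrations retain at absolute zero.

This step's barrier goes from 35.6 kcal/mol in electronic energy to 34.3 kcal/mol with zero-point energy: by -1.3 kcal/mol.

Four in five of 226 counted steps of the class show a correction from -1.7 kcal/mol to -0.9 kcal/mol, median -1.2 kcal/mol; this step's correction lies inside that range.

On a further step of the class take 1.2 kcal/mol off the electronic barrier and keep a margin of 0.5 kcal/mol: that held in at least four of five counted steps.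

The rule's answer for this step is 34.4 kcal/mol, the calculated barrier 34.3 kcal/mol; they part by 0.1 kcal/mol: inside the margin.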